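Two bonds change in `n1(c([c:3]([Cl:7])nc1CCC)C(O)=O)Cc1ccc(cc1)-c1c(-c2nn[nH]n2)cccc1.C[NH:8]C>>n1(Cc2ccc(cc2)-c2c(cccc2)-c2n[nH]nn2)c(C(O)=O)[c:3]([NH+:8](C)C)nc1CCC.[Cl-:7]`: C3-N8 forms and C3-Cl7 breaks. The change drawn is an attack by a neutral amine on a chlorine-bearing heteroaryl carbon.

In the drawn reactants, C3 is a carbon of the five-membered ring and bears Cl7, while N8 carries two methyl groups and one hydrogen. In the products, N8 is bonded to C3, keeps its hydrogen and both methyl groups, and bears a positive charge. Cl7 stands apart as chloride with a negative charge.

One saddle point separates these two sides. How high is it, and can a single number say so? The answer depends on what is counted, and from where.

The energies here share one frame: values are gas-phase electronic energy, counted from the separate molecules, except where stated. The neural network potential OrbMol v2 supplied both geometries and energies.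

In the calculation this step has a barrier that comes to 17.6 kcal/mol in electronic energy above the separate molecules. The barrier comes from a single starting conformer.

What changes with the kind of energy? The free energy used here treats the low modes after Grimme: the entropy of each vibration lies between that of a harmonic oscillator and that of a free rotor, the softer the vibration, the closer to the rotor, and zero-point energy and enthalpy stay harmonic. On the scale of free energy (Grimme's treatment of low modes, at 298 K and 1 atm), the barrier from the separated molecules stands 14.1 kcal/mol above its value in electronic energy. In free energy the step has a barrier that comes to 31.7 kcal/mol in free energy above the separated molecules.

From where is the barrier counted, when the substrate and the dimethylamine are two partners? Counting from the complex of both partners instead of the separated molecules puts 7.8 kcal/mol on the electronic barrier. The electronic count on this second zero gives the step a barrier that comes to 25.4 kcal/mol in electronic energy above the complex of the two partners. The free-energy count on the same zero gives it a barrier that comes to 26.8 kcal/mol in free energy above the complex of both partners.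

Where does the step lead? The reaction has a -16.4 kcal/mol reaction energy in electronic energy from one end of the path to the other, the products staying together as an ion pair (a count that starts at the reactant complex). The potential imitates ωB97M-V with def2-TZVPD. A correction fitted to DFT on like steps lowered the energy of the saddle point by three tenths of a kcal/mol.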